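Which number do I quote as the barrier of this step, when one saddle point comes with several values?

Start from the drawing, before any energy: `O=c1o[cH:7][cH:1][cH:6][c:2]1C(F)(F)F.C[C:4]#[C:8]Br>>C[C:4]1=[C:8](Br)[C@@H:7]2OC(=O)[C@@:2]1(C(F)(F)F)[CH:6]=[CH:1]2`. In the ring of the pyrone, C2 carries the trifluoromethyl group and stands next to the ring carbonyl carbon. C7 carries a hydrogen and is bonded to the ring oxygen. On the alkyne, C4 carries the methyl group and C8 carries the bromine. Two bonds form, C2-C4 and C7-C8. C6-C1 rises to a double bond. C1-C7 and C2-C6 drop to a single bond, and C4-C8 drops from a triple to a double bond. The carbonyl group and the ring oxygen stay in the product as a bridge between C2 and C7.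

The step drawn here, read from left to right, is a Diels-Alder reaction of a 2-pyrone with an alkyne.

Now your question can be put in parts. How high is the climb from the separated molecules to the saddle point? What does each move from one kind of energy to the next do to that number, and in which direction? Does the standard state move it too? Every value below belongs to one and the same saddle point.

We need a reference: the level is ωB97M-V/def2-TZVP//B3LYP-D3(BJ)/def2-SVP in the gas phase and the energies are given in electronic energy, unless something else is named; a barrier is counted from the separated molecules. In the calculation the step has a barrier in electronic energy above the separated molecules at ωB97M-V/def2-TZVP//B3LYP-D3(BJ)/def2-SVP in the gas phase that comes to 23.9 kcal/mol.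

Zero-point energy is the vibrational energy that a molecule keeps even in its lowest vibrational state. With that term in place, the step has a barrier in electronic energy with zero-point energy above the separated molecules at ωB97M-V/def2-TZVP//B3LYP-D3(BJ)/def2-SVP in the gas phase that comes to 24.5 kcal/mol.

Enthalpy is the next kind of energy, and here the computed value is a barrier in enthalpy above the separated molecules at ωB97M-V/def2-TZVP//B3LYP-D3(BJ)/def2-SVP in the gas phase that comes to 24.0 kcal/mol. At the geometry level, going from electronic energy to enthalpy at B3LYP-D3(BJ)/def2-SVP in the gas phase moves the barrier, counted from the separated molecules, by 0.1 kcal/mol, which counts as about the same.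

Free energy comes next, and the step now carries a barrier in free energy (harmonic, 1 atm) above the separated molecules at ωB97M-V/def2-TZVP//B3LYP-D3(BJ)/def2-SVP in the gas phase that comes to 36.6 kcal/mol. Put as a shift, going from electronic energy to free energy (harmonic, 1 atm) at B3LYP-D3(BJ)/def2-SVP in the gas phase raises the barrier, counted from the separated molecules, by 12.7 kcal/mol.

The low modes are the next choice. Treated after Grimme, they give a barrier in free energy (low modes after Grimme, 1 atm) above the separated molecules at ωB97M-V/def2-TZVP//B3LYP-D3(BJ)/def2-SVP in the gas phase that comes to 37.4 kcal/mol.

The standard state is the remaining choice. With the harmonic treatment, the step has a barrier in free energy (harmonic, 1 M) above the separated molecules at ωB97M-V/def2-TZVP//B3LYP-D3(BJ)/def2-SVP in the gas phase that comes to 34.7 kcal/mol. With the low modes after Grimme, it has a barrier in free energy (low modes after Grimme, 1 M) above the separated molecules at ωB97M-V/def2-TZVP//B3LYP-D3(BJ)/def2-SVP in the gas phase that comes to 35.5 kcal/mol.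

That leaves where the step leads. The step ends with a -36.9 kcal/mol reaction energy in electronic energy between the minima at the two ends of the path at ωB97M-V/def2-TZVP//B3LYP-D3(BJ)/def2-SVP in the gas phase. The calculation also gives a -32.5 kcal/mol reaction energy in electronic energy between the minima at the two ends of the path at B3LYP-D3(BJ)/def2-SVP in the gas phase.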